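`C[c:9]1[n:5][n:11][cH:6][n:3][n:10]1.C[Se][CH:8]=[CH2:4]`

On the ring side of this step, C9 carries a methyl group and C6 carries only a hydrogen. The ring has six atoms, four of them nitrogen, and its two carbons stand opposite each other: C9 has N5 and N10 as neighbours, and C6 has N11 and N3. On the alkene side, C8 carries a methylselenyl group and C4 is a bare methylene end. The step as drawn is `C[c:9]1[n:5][n:11][cH:6][n:3][n:10]1.C[Se][CH:8]=[CH2:4]>>C[Se][C@H:8]1[C@@:9]2(C)[N:5]=[N:11][C@H:6]([N:3]=[N:10]2)[CH2:4]1`.

As drawn, from left to right, this step is a Diels-Alder reaction of an azine with an alkene.

The drawn structures show which bonds must change. Two new carbon-carbon bonds form, C9-C8 and C6-C4. C8-C4 drops to a single bond. N5-N11 and N10-N3 each rise to a double bond, while C9-N5, C9-N10, N3-C6 and N11-C6 drop to single bonds. In the product as drawn, C9 keeps its methyl group, C8 keeps its selenium group and C6 keeps its hydrogen. C9 and C6 are then joined by three bridges of two atoms each: N5 and N11, N10 and N3, and C8 and C4. Where bonds are followed below, bond orders are Wiberg bond orders in the IAO basis.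

What should happen when these two molecules meet? The forecaster reasoned that the four nitrogens would make the ring strongly electron-deficient. It reasoned that the selenium lone pair would push density onto C4 and leave C8 comparatively poor. The forecaster thought that C6 would be the more electrophilic and more accessible ring carbon, whereas the methyl group would shield C9. The forecaster expected C4 to reach C6 first and expected C9-C8 to lag because that bond would have to join two substituted carbons. The forecaster judged that selenium would be too weak a donor to give a true zwitterionic intermediate; it expected a single transition state and a continuous descent to the product. The forecaster reasoned that a strongly exothermic step should place its transition state on the earlier side, but it judged that the partial C6-C4 bond would lend that point an intermediate character; it concluded that the transition state would be central. The forecaster expected an alkyl-substituted ring meeting a heteroatom-activated alkene to react fairly easily, and it reasoned that counting from the pre-reaction complex would raise the number a little.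

For the numbers that follow, unless something else is named, an energy here is an electronic energy at B3LYP-D3(BJ)/def2-SVP in the gas phase, and a barrier is counted from the complex of the two partners.

Along the path, the atoms to watch are C9 and C8 on one side and C6 and C4 on the other. 2% into the stretch of the path in which the bonds change, the electronic energy at B3LYP-D3(BJ)/def2-SVP in the gas phase stands at 6.0 kcal/mol above the complex of the two partners; C9-C8 is 2.76 Å long (bond order 0.04), C6-C4 is 2.53 Å long (0.07).

Where does the transition state lie? The transition state comes at 48% of the stretch of the path in which the bonds change. In the calculation the climb comes out as a 17.7 kcal/mol barrier in electronic energy above the complex of the two partners at B3LYP-D3(BJ)/def2-SVP in the gas phase. Beside it stands a 20.8 kcal/mol barrier in electronic energy above the complex of the two partners at ωB97M-V/def2-TZVP//B3LYP-D3(BJ)/def2-SVP in the gas phase. The blind forecast of 17.0 kcal/mol for the barrier in electronic energy above the complex of the two partners at B3LYP-D3(BJ)/def2-SVP in the gas phase lies 0.7 kcal/mol under the calculated value and counts as a hit. On its place along the path, the blind forecast that the transition state would be central does not hold: judged by how far the bond changes have come, the transition state is early.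

Do the two new bonds change together or one after the other? At the transition state, C6-C4 is further along than C9-C8. C6-C4 is half changed at 48% of the stretch of the path in which the bonds change, and C9-C8 is half changed at 66% of that stretch. As for the sequence of the two new bonds, the blind forecast that C6-C4 would change before C9-C8 along the path holds: along the path C9-C8 lags behind C6-C4.

How many stages does the path have? The forecast that the path would run in one stage holds: the path runs in one stage.

The same two carbon-carbon contacts are the thing to look at again on the far side of the saddle point. 95% into the stretch of the path in which the bonds change, the electronic energy at B3LYP-D3(BJ)/def2-SVP in the gas phase stands at 4.2 kcal/mol below the complex of the two partners; C9-C8 is 1.79 Å long (bond order 0.81), C6-C4 is 1.58 Å long (0.92).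

The point at 95% of that stretch is not the path's end: its energy stands 9.2 kcal/mol above the minimum at the product end of the path. The calculation gives a -13.4 kcal/mol reaction energy in electronic energy between the minima at the two ends of the path at B3LYP-D3(BJ)/def2-SVP in the gas phase. With the geometries unchanged, a better level, ωB97M-V/def2-TZVP, gives this step a reaction energy of -18.8 kcal/mol.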